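Notes to self, starting with what sits at the reacting atoms, straight off the drawing: `COC(=O)[c:8]1c(=O)o[cH:2][cH:5][cH:3]1.c1coc([CH:9]=[CH2:6])n1>>COC(=O)[C@:8]12C(=O)O[C@H:2]([CH:5]=[CH:3]1)[CH2:6][C@@H:9]2c1ncco1`. The diene part is the pyrone `COC(=O)[c:8]1[cH:3][cH:5][cH:2]oc1=O`, a six-membered ring holding one ring oxygen and a lactone carbonyl, and the alkene is `[CH2:6]=[CH:9]c1ncco1`, an oxazole ring carrying a vinyl group. C8 has no hydrogen: it carries the methyl ester group, and its ring neighbours are the lactone carbonyl carbon and C3. So the ester carbonyl and the lactone carbonyl both hang on C8. C2 carries one hydrogen and is bonded directly to the ring oxygen, with C5 as its other ring neighbour. C5 and C3 each carry one hydrogen and no other group. On the alkene, C9 carries one hydrogen and the oxazole ring, attached through the oxazole carbon that lies between the oxazole oxygen and the oxazole nitrogen. C6 is the methylene end, with two hydrogens.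

The step drawn here, read from left to right, is a Diels-Alder reaction of a 2-pyrone with an alkene.

Now the bonds. Two bonds form, C8-C9 and C2-C6. Put in words, the ester-bearing ring carbon joins the oxazole-bearing vinyl carbon, and the ring carbon on the oxygen joins the methylene end. No bond breaks in this drawing. Written with localised double bonds, the pyrone has them at C8-C3 and C5-C2. C8-C3 drops to a single bond. C5-C2 drops to a single bond. C3-C5 rises to a double bond. On the alkene side, C9-C6 drops to a single bond.

The product is `COC(=O)[C@:8]12[CH:3]=[CH:5][C@H:2]([CH2:6][C@@H:9]1c1ncco1)OC2=O`. C8 and C2 are its two bridgehead atoms, and three bridges link them: the lactone carbonyl carbon with the ring oxygen, then C3 and C5 with their double bond, then C9 and C6. C8 now carries four carbons: the ester carbonyl carbon, the lactone carbonyl carbon, C3 and C9. C2 carries its hydrogen, the ring oxygen, C5 and C6. C9 keeps its hydrogen and the oxazole ring, and so the oxazole and the ester end up on neighbouring atoms. As drawn, the ester group and the oxazole ring are the same on both sides of the arrow.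

Counted from the complex of the two partners, the energies are electronic, at B3LYP-D3(BJ)/def2-SVP in the gas phase; how far a bond has come is measured by the share made of its change in Wiberg bond order from end to end of the path. 19.2 kcal/mol is the barrier, -13.9 kcal/mol the reaction energy. At the saddle point C8-C9 measures 2.56 Å (bond order 0.21) and C2-C6 measures 1.97 Å (bond order 0.51). The 181 steps of its class, computed alike, have a median of 40% for how far the two forming bonds have come at the saddle point, and eight of ten lie between 37% and 43%; here it is 37% on the mean: this step lies at the lower edge of that span, within a point of its end. Up to a reaction energy of -14.4 kcal/mol, their median, these steps make up the more downhill half, with saddle points at a median of 40%; the other half at 41%: within a point of each other: in this class the two halves do not part; this step is of the less downhill half. Beside two other classes computed alike, from the most downhill on, each with its median reaction energy and the median of how far the bonds have come at its saddle points: a 1,3-dipolar cycloaddition of a nitrile sulfide to a nitrile, 61 steps: -51.8 kcal/mol, 19%; this step's class, 181 steps: -14.4 kcal/mol, 40%; a 1,3-shift of a silyl group from carbon to oxygen, 171 steps: -7.8 kcal/mol, 54%. Within 3 points of the median of this step's class: there lie eight of ten or more of its steps, and so much a next step of the class has to allow for. With the geometries unchanged, a better level, ωB97M-V/def2-TZVP, gives this step a reaction energy of -22.5 kcal/mol. At ωB97M-V/def2-TZVP the median reaction energy for this step's class would be about -21 kcal/mol in place of -14.4 kcal/mol.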